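The bonds to be made and broken are read from the labels of the reaction as drawn: `CO[c:2]1[cH:3][cH:1]oc(=O)[cH:8]1.CO[C:6]#[C:7]C>>CO[C:2]1=[CH:3][C@@H:1]2OC(=O)[C@H:8]1[C:7](C)=[C:6]2OC`. As drawn, from left to right, this step is a Diels-Alder reaction of a 2-pyrone with an alkyne.

Two bonds are new on the product side, C8-C7 and C1-C6, and none is lost outright: every other change is one of bond order. The pyrone `CO[c:2]1[cH:3][cH:1]oc(=O)[cH:8]1` is a six-membered ring of five carbons and one oxygen, with a carbonyl group on a carbon next to that oxygen. Its partner `C[C:7]#[C:6]OC` is an alkyne with a methoxy group on C6 and a methyl group on C7. In the pyrone, C1 carries one hydrogen and is bonded to the ring oxygen; C8 carries one hydrogen and is bonded to the carbonyl carbon; C2, between C8 and C3, bears a methoxy group. Written with alternating bonds, the pyrone has double bonds at C8-C2 and C3-C1; each drops to a single bond, and C2-C3 rises to a double bond. C7-C6, triple in the alkyne, is a double bond in the product. That product, `CO[C:2]1=[CH:3][C@@H:1]2OC(=O)[C@H:8]1[C:7](C)=[C:6]2OC`, is a bridged bicycle with C1 and C8 as bridgeheads, joined by three two-atom bridges: C3 and C2, C6 and C7, and the ring oxygen with the carbonyl carbon.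

Only the level of the energy changes: the geometries are those of B3LYP-D3(BJ)/def2-SVP; each reaction energy is taken between the separate, relaxed molecules of the two sides; electronic energies in the gas phase are used throughout. This step's reaction energy reads -39.8 kcal/mol at B3LYP-D3(BJ)/def2-SVP and -42.6 kcal/mol at ωB97M-V/def2-TZVP; that is a shift of -2.8 kcal/mol. Among the 389 steps counted for this class, the shift has a median of -2.1 kcal/mol, eight of ten from -3.2 kcal/mol to -1.2 kcal/mol; this step is among those counted and lies inside that span. With a further step of this class in hand, the estimate of the reaction energy at ωB97M-V/def2-TZVP is the value at B3LYP-D3(BJ)/def2-SVP less 2.1 kcal/mol, with a margin of 1.1 kcal/mol, that span's farthest reach from its median; the margin is on the shift between the two levels alone, not on how accurate either level is. On this step: -39.8 kcal/mol less 2.1 kcal/mol gives -41.9 kcal/mol, where ωB97M-V/def2-TZVP gives -42.6 kcal/mol, 0.7 kcal/mol away, inside the margin.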